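`CC(=O)O[C:2]([CH:9]=[CH2:6])=[CH2:1].N#C[C:3]#[C:8]C#N>>CC(=O)O[C:2]1=[CH:9][CH2:6][C:3](C#N)=[C:8](C#N)[CH2:1]1`

`C1CC1[C:2]([CH:9]=[CH2:6])=[CH2:1].N#C[C:3]#[C:8]C#N>>N#C[C:3]1=[C:8](C#N)[CH2:1][C:2](C2CC2)=[CH:9][CH2:6]1`

Each of the two reactions drawn here, read from left to right, is a Diels-Alder reaction with an alkyne as the dienophile.

The one change between the two structures is the group on C2: the acetoxy member carries an ester group joined through its oxygen, and the cyclopropyl member carries a three-membered carbon ring joined through one of its ring carbons. The rest of the two drawings is shared. In each reaction the four-carbon chain C1, C2, C9, C6 is a diene with a methylene end at C1 and another at C6. The partner is an alkyne, C3 and C8, with a cyano group on each of these two carbons. Two bonds form, C6-C3 and C1-C8, and they close a six-membered ring of C1, C2, C9, C6, C3 and C8. C2-C1 drops to a single bond, and so does C6-C9. C9-C2 rises to a double bond. C3-C8 is a triple bond in the alkyne and a double bond in the product. C2 belongs to neither new bond; it stands next to C1, one of the two diene carbons that gain a new bond. Each product is a six-membered carbon ring with two ring double bonds: C9-C2, with the varied group on C2, and C3-C8, with the two cyano groups.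

The numbers compared are electronic energies at B3LYP-D3(BJ)/def2-SVP; each structure is the one optimised in the gas phase, with the solvent model added by a single-point calculation; the zero of both barriers is the separated molecules; which barrier is the lower is said only for gaps over 1.0 kcal/mol.

For the acetoxy member the barrier in the gas phase is 11.0 kcal/mol, for the cyclopropyl member it is 8.8 kcal/mol: the cyclopropyl member has the lower barrier, by 2.2 kcal/mol.

In a conductor-like polarizable continuum model of acetonitrile the calculation gives 7.3 kcal/mol for the acetoxy member and 5.9 kcal/mol for the cyclopropyl member; the gap is 1.4 kcal/mol, and the lower barrier is the cyclopropyl member's.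

The acetoxy member's barrier moves by -3.7 kcal/mol from the gas phase to the conductor-like model of acetonitrile, the cyclopropyl member's by -2.9 kcal/mol; the cyclopropyl member's barrier less the acetoxy member's makes a gap of -2.2 kcal/mol before the change and of -1.4 kcal/mol after, a move of 0.8 kcal/mol.

Across 89 counted pairs of 121 reactions in this class, a barrier's move has a median size of 0.9 kcal/mol, a gap's move one of 0.4 kcal/mol, and eight of ten gaps move by no more than 0.9 kcal/mol; the order that is called in the gas phase, in 55 pairs, stands in the conductor-like model of acetonitrile in 51, is turned round in none and is too close to call in 4; the count takes in this pair too.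

Turning to a further pair of the class, the gap in the conductor-like model of acetonitrile is usually found within 0.9 kcal/mol of the gap in the gas phase; a single barrier is another matter: its median move, 0.9 kcal/mol, is at least twice the gap's, 0.4 kcal/mol; these numbers are on the change of medium alone, not on how true the continuum model is.

For this pair the gap's move is 0.8 kcal/mol: within the 0.9 kcal/mol that covers eight cases of ten; and the order stands: the lower barrier is the cyclopropyl member's in the gas phase and in the conductor-like model of acetonitrile.

How often such an estimate holds was counted on some computed cases of the class; for further cases it may hold less often.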